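`CN1C[C:8](C)=[C:6](O)[N:5]=[CH:4]1`

Which bonds between C8, C6, N5 and C4 have to be made and broken in `CN1C[C:8](C)=[C:6](O)[N:5]=[CH:4]1>>CN1C[C:8]2(C)[CH:4]1[N:5]=[C:6]2O`? What changes in this step is this: a carbon-carbon bond forms, a carbon-nitrogen single bond becomes a double bond, a carbon-carbon double bond becomes a single bond and a carbon-nitrogen double bond becomes a single bond; the class of this step holds steps that start from one molecule, taken from a public data set and computed anew, that share one pattern of such changes with it. The class takes in which changing bonds share an atom and leaves out all else in a structure; in size the members go up to 10 non-hydrogen atoms.

Look at the reactant as you have it drawn: a six-membered ring of four carbons and two nitrogens, with two double bonds, C6-C8 and C4-N5. What sits on the reacting atoms? C8 bears a methyl group and is joined to the ring methylene. C6 bears a hydroxyl group. N5 bears no hydrogen and links C6 to C4. C4 bears one hydrogen and is joined to the second ring nitrogen, which carries a methyl group and the ring methylene. Where do C8 and C4 stand relative to each other? Two ring atoms lie between them on either path round the ring. One bond is made, C8-C4, and none breaks outright. C6-C8 drops to a single bond, C4-N5 drops to a single bond, and C6-N5 rises to a double bond. At the saddle point the reacting atoms form a ring of four atoms. What do you get? The product has two four-membered rings that share C8-C4: one holds C6 and N5, the other the methyl-bearing nitrogen and the methylene. C8 now has four carbon neighbours, and C4 has C8, two nitrogens and its hydrogen.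

Barriers from the minimum at the reactant end of the path, in electronic energy, in the gas phase, on geometries optimised at B3LYP-D3(BJ)/def2-SVP. The barrier of this step: 65.0 kcal/mol at M06-2X/def2-TZVP; 62.1 kcal/mol at ωB97M-V/def2-TZVP; the move, -2.9 kcal/mol. Over 289 steps of the class, computed alike, that change has a median of -2.1 kcal/mol; its middle eight tenths run from -2.8 kcal/mol to -1.5 kcal/mol: this step lies under the lower end of that span. Take the barrier at M06-2X/def2-TZVP of a next step computed alike and add the median of its class; the barrier at ωB97M-V/def2-TZVP should lie within 0.7 kcal/mol of that: eight of ten or more of the counted steps lay inside. Two distances for this step: 2.9 kcal/mol between its barriers at M06-2X/def2-TZVP and at ωB97M-V/def2-TZVP as they stand, 0.8 kcal/mol once the median is added (62.9 kcal/mol): the latter is outside the allowance. This step is one of the 289 steps counted.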